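`CCC[N+:4]([BH-:7](C)C)=[CH2:9]`

A propyl group sits on N4 and two methyl groups sit on B7 in the step drawn as `CCC[N+:4]([BH-:7](C)C)=[CH2:9]>>CCC[N:4]([B:7](C)C)[CH3:9]`. As drawn, from left to right, this step is a hydride shift from boron to carbon in the Lewis adduct of a borane and an imine. The step starts from the Lewis adduct of the borane and the imine, and the B-N bond stays; the saddle point and the path are computed here for that adduct alone, in the gas phase. The reactant `[CH2:9]=[N+:4](CCC)[BH-:7](C)C` is a single molecule that carries two formal charges: positive on N4 and negative on B7. In this molecule, N4 has a double bond to C9, the carbon C9 bears two hydrogens, and H7 is the one hydrogen on B7. The product `CCC[N:4]([CH3:9])[B:7](C)C` is also a single molecule, and it is neutral as drawn, with a formal charge on neither N4 nor B7. H7-C9 is the new bond on the product side, joining the hydrogen H7 to the carbon C9. B7-H7 is gone, which leaves B7 with three bonds and no hydrogen. C9-N4 drops to a single bond. The carbon C9 bears three hydrogens on the product side, and this makes it a methyl group on N4. Throughout this class one molecule becomes another; everything here is at B3LYP-D3(BJ)/def2-SVP in the gas phase, the geometries and harmonic frequencies too; both reaction energies are taken between the reactant and the product, each at its lowest located minimum, the reactant side's energy being taken off the product side's. This step has an electronic reaction energy of -34.9 kcal/mol; with zero-point energy it stands at -33.5 kcal/mol: a correction of +1.4 kcal/mol. Zero-point energy is what vibrations hold even at absolute zero; the number of molecules stays the same, so no free motion is traded for vibration: the correction comes from vibrations that have grown stiffer or softer. Over 14,077 computed steps of every class in which one molecule becomes another (up to 26 non-hydrogen atoms), the correction has a median of 0.0 kcal/mol, and four in five lie between -0.9 kcal/mol and +1.8 kcal/mol; without a class to go by, the estimate is the electronic reaction energy itself, give or take 1.8 kcal/mol. For the 90 steps counted in this class alone the correction has a median of +1.8 kcal/mol and spans +1.1 kcal/mol to +2.8 kcal/mol in four cases of five; this step's own correction lies inside that range. For a further step of the class: add 1.8 kcal/mol to its electronic reaction energy to obtain the one with zero-point energy; margin 1.0 kcal/mol, that range's farthest reach from its median; neither margin says how accurate a reaction energy is at this level: each measures the spread of the correction. Here the rule by the count of molecules leaves -34.9 kcal/mol as it stands, and the calculation gives -33.5 kcal/mol: a gap of 1.4 kcal/mol, inside that rule's margin of 1.8 kcal/mol. With the class known, -34.9 kcal/mol plus 1.8 kcal/mol comes to -33.1 kcal/mol, which leaves 0.4 kcal/mol to the computed -33.5 kcal/mol, inside the class's margin of 1.0 kcal/mol; the nearer estimate is the class's.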